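Put the two reactions on the board and read the atoms before anything else. `CO[c:5]1[cH:6][cH:3][cH:2]o1` and `CC[c:5]1[cH:6][cH:3][cH:2]o1` are furans that differ at one ring carbon: the methoxy member carries a methoxy group on C5, and the ethyl member carries an ethyl group there. Now look at C2, the other carbon next to the ring oxygen: it bears only a hydrogen. The partner in both reactions is `[CH2:4]=[C:1](C#N)C#N`, with two cyano groups on C1 and a bare methylene end at C4. Labelled, the methoxy reaction is `CO[c:5]1o[cH:2][cH:3][cH:6]1.N#C[C:1](C#N)=[CH2:4]>>CO[C@:5]12O[C@H:2]([CH:3]=[CH:6]1)[C:1](C#N)(C#N)[CH2:4]2`.

Which bonds must form? C5-C4 and C2-C1 form, and at the transition state the reacting atoms make a ring of six atoms. So you can see where the change sits: directly on an atom that gains a bond.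

What would you expect from the structures alone? The forecaster reasoned that donation from the furan into the dienophile would govern this reaction. It expected the methoxy group to raise the furan's donor orbital much more strongly than the ethyl group would. It thought that the less ideal pairing at C5 and the conjugation lost as C5 turned tetrahedral would blunt part of that advantage. The forecaster concluded that the methoxy member would have the lower barrier by a clear gap.

Barriers are counted from the separated molecules; unless something else is named they are given in electronic energy, in the gas phase, at ωB97M-V/def2-TZVP//B3LYP-D3(BJ)/def2-SVP. The blind forecast that the methoxy member would have the lower barrier does not hold: the barrier in electronic energy above the separated molecules at ωB97M-V/def2-TZVP//B3LYP-D3(BJ)/def2-SVP in the gas phase for the methoxy member, 11.8 kcal/mol, is higher than that for the ethyl member, 10.7 kcal/mol. On the size of the gap, the blind forecast of 2.5 kcal/mol for the gap by which the methoxy member would lie below the other, both barriers taken in electronic energy above the separated molecules at ωB97M-V/def2-TZVP//B3LYP-D3(BJ)/def2-SVP in the gas phase, came out 3.6 kcal/mol too large. In the calculation, the barrier in electronic energy above the separated molecules at ωB97M-V/def2-TZVP//B3LYP-D3(BJ)/def2-SVP in the gas phase of the methoxy member lies 1.1 kcal/mol above that of the ethyl member.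

Now go to the transition states, and keep the two members side by side. By bond order is meant the Wiberg bond order in the IAO basis, by charge the IAO charge, at B3LYP-D3(BJ)/def2-SVP. The group stands on C5. The next bond to ask about is C5-C4. How long is it in each member? C5-C4 at the transition state of the ethyl member, 1.85 Å, is shorter than that bond at the transition state of the methoxy member, 1.90 Å. Then take the other new bond, at the carbon that bears only a hydrogen. C2-C1 at the transition state of the methoxy member, 2.46 Å, is shorter than that bond at the transition state of the ethyl member, 2.57 Å. How do the two bonds compare inside each member? C5-C4 is further along than C2-C1 at the transition state of the ethyl member, and at the transition state of the methoxy member, C2-C1 is less advanced than C5-C4. Along the path, the transition state is central in both members.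

What about the atom that carries the group? The charge on C5 at the transition state of the ethyl member, 0.21 e, is more negative than that at the transition state of the methoxy member, 0.38 e. Turn to the atoms of the other new bond: the two members are about the same in the charge on C2 and the charge on C1, all at the transition state.

Where does the step end? The reaction energy in electronic energy between the separate, relaxed molecules of the two sides at ωB97M-V/def2-TZVP//B3LYP-D3(BJ)/def2-SVP in the gas phase for the methoxy member, -17.4 kcal/mol, is lower than that for the ethyl member, -15.1 kcal/mol.

And the C2-C1 distance at the transition state, how does it go with the barrier in this pair?

In this pair the lower barrier in electronic energy above the separated molecules at ωB97M-V/def2-TZVP//B3LYP-D3(BJ)/def2-SVP in the gas phase goes with the longer C2-C1 distance at the transition state.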